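Look with me at what a forecaster saw, with no calculation at hand: `O=[N+]([O-])/[CH:7]=[CH:8]/[CH:5]=[CH2:4].CC(=O)/[CH:3]=[CH:2]/C(F)(F)F>>CC(=O)[C@H:3]1[C@@H:7]([N+](=O)[O-])[CH:8]=[CH:5][CH2:4][C@@H:2]1C(F)(F)F`. At first sight the forecaster thought that both molecules would be electron-poor. The nitro group should do that to the one, and the acetyl and trifluoromethyl groups should do it to the other.

The step drawn here, read from left to right, is a Diels-Alder reaction.

Partner A is `[CH2:4]=[CH:5]/[CH:8]=[CH:7]/[N+](=O)[O-]`, which bears C4, C5, C7 and C8, and partner B is `CC(=O)/[CH:3]=[CH:2]/C(F)(F)F`, which bears C2 and C3. What can you read off the drawing? C4-C2 and C7-C3 form, and the product ring holds six carbon atoms. C5-C8 rises to a double bond, while C4-C5, C7-C8 and C2-C3 drop to single bonds. The nitro group stays on C7, the acetyl group on C3 and the trifluoromethyl group on C2.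

Now follow the forecaster's argument. With both partners pulling density away, the forecaster reasoned that a good donor-acceptor match would be missing and that the frontier gap would stay large. The forecaster concluded that this mismatch would push the barrier up. Which new bond should be the shorter one? The forecaster argued that the nitro group would draw density away from C7. It reasoned that conjugation with the carbonyl would reduce the orbital coefficient on C3. C7-C3 should therefore lag and stay longer, while C4-C2 should form first and be shorter. What about the look of the transition state? The forecaster judged that long forming bonds and a mismatched pair would give a structure resembling the reactants. It expected an early transition state.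

Now open the calculation. It locates an endo transition state, in which the reacting atoms form a ring of six atoms, with a single imaginary frequency of 387i cm-1, and along the path the bonds change in one stage. How long is the bond at the methylene end? The optimised structure has C4-C2 measuring 2.12 Å at the transition state. The forecast of 2.15 Å for C4-C2 is 0.03 Å longer than the calculated value and counts as a hit. And the bond at the nitro-bearing carbon? Here you find C7-C3 measuring 2.43 Å. The forecast of 2.45 Å for C7-C3 is 0.02 Å longer than the calculated value and counts as a hit. The ring then closes with C4-C2 measuring 1.54 Å at the product end of the path and C7-C3 measuring 1.54 Å.

Lengths are one measure, and bond orders are another: bond orders are Wiberg bond orders in the IAO basis and charges are IAO charges, at B3LYP-D3(BJ)/def2-SVP. The saddle point has C4-C2 with a bond order of 0.42 at the transition state and C7-C3 with a bond order of 0.24. Partner A carries C5-C8 with a bond order of 1.38, C4-C5 with a bond order of 1.45 and C8-C7 with a bond order of 1.48. Partner B carries C2-C3 with a bond order of 1.44. Put as progress, C4-C2 stands at 43% of its change in bond order, and C7-C3 stands at 24% of its change in bond order. On average the two forming bonds stand at 34% of their change in bond order. Where on the path does that put the saddle point? The blind forecast that the transition state would be early holds: this is an early transition state.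

What passes between the two partners on the way there? Partner A has given up 0.06 e of charge at the transition state, and partner B has taken up 0.06 e of charge at the transition state. The frontier orbitals come next: the gap from the HOMO of partner A to the LUMO of partner B at B3LYP-D3(BJ)/def2-SVP, 5.2 eV, is larger than the gap from the HOMO of partner B to the LUMO of partner A at B3LYP-D3(BJ)/def2-SVP, 4.5 eV.

That leaves the energies: here the level is ωB97M-V/def2-TZVP//B3LYP-D3(BJ)/def2-SVP in the gas phase, energies are told in electronic energy and a barrier is measured from the separated molecules, save where something else is named. How does the climb break down into its parts? The 18.6 kcal/mol of electronic energy to distort partner A, the 11.8 kcal/mol of electronic energy to distort partner B and the electronic interaction energy of -25.6 kcal/mol between them add up to the barrier of 4.8 kcal/mol in electronic energy above the separated molecules at B3LYP-D3(BJ)/def2-SVP in the gas phase. Over the whole step you get a reaction energy that comes to -47.6 kcal/mol between the separate, relaxed molecules of the two sides, in electronic energy at ωB97M-V/def2-TZVP//B3LYP-D3(BJ)/def2-SVP in the gas phase. And the height of the climb itself? The calculation arrives at a barrier that comes to 13.1 kcal/mol above the separated molecules, in electronic energy at ωB97M-V/def2-TZVP//B3LYP-D3(BJ)/def2-SVP in the gas phase. The blind forecast of 27.0 kcal/mol for the barrier in electronic energy above the separated molecules at ωB97M-V/def2-TZVP//B3LYP-D3(BJ)/def2-SVP in the gas phase lies 13.9 kcal/mol over the calculated value.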